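I start with the drawing. The acetoxymethyl member is `C/[CH:7]=[CH:1]\[CH:2]=[CH2:4].CC(=O)OC[CH:3]=[O:6]>>CC(=O)OC[C@@H:3]1[CH2:4][CH:2]=[CH:1][C@H:7](C)[O:6]1`. The dimethoxymethyl member is `C/[CH:7]=[CH:1]\[CH:2]=[CH2:4].COC(OC)[CH:3]=[O:6]>>COC(OC)[C@@H:3]1[CH2:4][CH:2]=[CH:1][C@H:7](C)[O:6]1`. Both share the diene `C/[CH:7]=[CH:1]\[CH:2]=[CH2:4]`. C4 is its methylene end. C7 is the other end and carries the methyl group. C1 and C2 are the inner carbons. The aldehyde partner brings C3 and its oxygen O6.

Now the bonds. C4-C3 forms. C7-O6 forms. C3-O6 drops to a single bond. C2-C1 rises to a double bond. C4-C2 and C1-C7 each drop to a single bond. The product ring holds C3, C4, C2, C1, C7 and O6, six atoms. Both members react here on the exo path.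

What differs between the members? Only the group on C3. That atom gains a bond, so the change sits directly on a reacting atom. In the acetoxymethyl member, C3 carries a methylene that bears the ester oxygen. In the dimethoxymethyl member, C3 carries a carbon with two methoxy groups.

The forecaster reasoned that neither group would conjugate with the carbonyl. The forecaster judged that two ether oxygens would withdraw electrons from C3 a bit more strongly than one ester oxygen. That should make the dimethoxymethyl aldehyde the more reactive partner. The forecaster reasoned that the greater size of the dimethoxymethyl group would offset part of that gain. It expected the dimethoxymethyl member to have the lower barrier. It also guessed a size for the gap.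

For the energies, unless the sentence names something else, read every energy as electronic energy at ωB97M-V/def2-TZVP on geometries from B3LYP-D3(BJ)/def2-SVP in the gas phase and every barrier as measured from the separated molecules. The blind forecast that the dimethoxymethyl member would have the lower barrier holds: the barrier in electronic energy above the separated molecules at ωB97M-V/def2-TZVP//B3LYP-D3(BJ)/def2-SVP in the gas phase for the acetoxymethyl member, 28.6 kcal/mol, is higher than that for the dimethoxymethyl member, 26.5 kcal/mol. Across the change on C3, the barrier in electronic energy above the separated molecules at ωB97M-V/def2-TZVP//B3LYP-D3(BJ)/def2-SVP in the gas phase of the dimethoxymethyl member lies 2.1 kcal/mol below that of the acetoxymethyl member. The blind forecast of 1.5 kcal/mol for the gap by which the dimethoxymethyl member would lie below the other, both barriers taken in electronic energy above the separated molecules at ωB97M-V/def2-TZVP//B3LYP-D3(BJ)/def2-SVP in the gas phase, came out 0.6 kcal/mol too small, which counts as a hit.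

Now the saddle points. The group stands on C3. The next bond to ask about is C4-C3. Then comes C7-O6, at the oxygen end of the carbonyl. I want the length and the progress of each bond in each member. The bond orders are of Wiberg's kind, in the IAO basis, at B3LYP-D3(BJ)/def2-SVP. The two members are about the same in the C4-C3 distance, the C7-O6 distance, the share of its change in bond order that C4-C3 has made and the share of its change in bond order that C7-O6 has made, all at the transition state.

I turn to where each saddle point stands on its path. The transition state is early in both members. Next I go to where the step ends. The reaction energy in electronic energy between the separate, relaxed molecules of the two sides at ωB97M-V/def2-TZVP//B3LYP-D3(BJ)/def2-SVP in the gas phase for the acetoxymethyl member, -31.0 kcal/mol, is higher than that for the dimethoxymethyl member, -33.5 kcal/mol.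

One last look at the two barriers. The barrier in electronic energy above the separated molecules at B3LYP-D3(BJ)/def2-SVP in the gas phase for the acetoxymethyl member, 22.0 kcal/mol, is higher than that for the dimethoxymethyl member, 20.6 kcal/mol.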